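`O=S(=O)(c1ccccc1)[N:8]=[N+:3]=[N-:4].C/[CH:1]=[CH:6]\CC#N`

What is the barrier of this step, and how does the number depend on the kind of energy quoted? As drawn, N8 of the azide carries the phenylsulfonyl group, N3 is the central nitrogen and N4 the terminal one. On the alkene, C1 carries a methyl group and C6 a cyanomethyl group, and the double bond is cis. The reaction reads `O=S(=O)(c1ccccc1)[N:8]=[N+:3]=[N-:4].C/[CH:1]=[CH:6]\CC#N>>C[C@@H:1]1[N:4]=[N:3][N:8](S(=O)(=O)c2ccccc2)[C@@H:6]1CC#N`. Two bonds form, N8-C6 and N4-C1, and the product holds a ring of five atoms. C6-C1 drops to a single bond, and so does N8-N3. The step drawn here, read from left to right, is a 1,3-dipolar cycloaddition of an azide to an alkene.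

From the structures one would expect the sulfonyl group on N8 to pull electron density from the azide and make it more electrophilic. The forecaster judged both substituents on the alkene to be alkyl-type, which would leave it only weakly activated. The forecaster reasoned that the cyano group would exert only a mild pull from one carbon away. The cis pair of substituents should add a slight penalty to the approach. The forecaster concluded that the orbital match would be only moderate, and that the barrier would sit a bit above that of a bare azide meeting an electron-rich alkene. For the overall change, the forecaster reasoned that two new sigma bonds should outweigh the loss of one alkene pi bond and part of the azide pi system. The lost azide stabilisation and the cis compression were expected to temper that gain.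

The level is ωB97M-V/def2-TZVP//B3LYP-D3(BJ)/def2-SVP in the gas phase and the energies are given in electronic energy, unless something else is named; a barrier is counted from the separated molecules. The calculation finds an 18.2 kcal/mol barrier in electronic energy above the separated molecules at ωB97M-V/def2-TZVP//B3LYP-D3(BJ)/def2-SVP in the gas phase. The blind forecast of 22.0 kcal/mol for the barrier in electronic energy above the separated molecules at ωB97M-V/def2-TZVP//B3LYP-D3(BJ)/def2-SVP in the gas phase lies 3.8 kcal/mol over the calculated value.

The other kinds of energy follow in turn. Next comes a 19.2 kcal/mol barrier in electronic energy with zero-point energy above the separated molecules at ωB97M-V/def2-TZVP//B3LYP-D3(BJ)/def2-SVP in the gas phase. Then stands an 18.7 kcal/mol barrier in enthalpy above the separated molecules at ωB97M-V/def2-TZVP//B3LYP-D3(BJ)/def2-SVP in the gas phase. The turn to free energy brings a 33.0 kcal/mol barrier in free energy (harmonic, 1 atm) above the separated molecules at ωB97M-V/def2-TZVP//B3LYP-D3(BJ)/def2-SVP in the gas phase. The treatment of low modes after Grimme gives each vibration an entropy between that of a harmonic oscillator and that of a free rotor, the closer to the rotor the softer the vibration, while zero-point energy and enthalpy stay harmonic. That treatment brings a 33.6 kcal/mol barrier in free energy (low modes after Grimme, 1 atm) above the separated molecules at ωB97M-V/def2-TZVP//B3LYP-D3(BJ)/def2-SVP in the gas phase. The change of standard state yields a 31.1 kcal/mol barrier in free energy (harmonic, 1 M) above the separated molecules at ωB97M-V/def2-TZVP//B3LYP-D3(BJ)/def2-SVP in the gas phase. The Grimme treatment on that standard state yields a 31.7 kcal/mol barrier in free energy (low modes after Grimme, 1 M) above the separated molecules at ωB97M-V/def2-TZVP//B3LYP-D3(BJ)/def2-SVP in the gas phase.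

The step leads on to the product `C[C@@H]1N=NN(S(=O)(=O)c2ccccc2)[C@@H]1CC#N`. The path ends with a reaction energy in electronic energy between the minima at the two ends of the path at ωB97M-V/def2-TZVP//B3LYP-D3(BJ)/def2-SVP in the gas phase that comes to -25.3 kcal/mol. A second level offers a reaction energy in electronic energy between the minima at the two ends of the path at B3LYP-D3(BJ)/def2-SVP in the gas phase that comes to -20.2 kcal/mol. The separated molecules yield a reaction energy in electronic energy between the separate, relaxed molecules of the two sides at ωB97M-V/def2-TZVP//B3LYP-D3(BJ)/def2-SVP in the gas phase that comes to -31.9 kcal/mol. The blind forecast of -28.0 kcal/mol for the reaction energy in electronic energy between the separate, relaxed molecules of the two sides at ωB97M-V/def2-TZVP//B3LYP-D3(BJ)/def2-SVP in the gas phase lies 3.9 kcal/mol over the calculated value.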